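`FC(F)(F)[C:8]#[N+:2][O-:7].O=C1C=CC(=O)[CH:3]=[C:6]1F`

On the dipole `[O-:7][N+:2]#[C:8]C(F)(F)F`, the same in all four members, a trifluoromethyl group sits on C8, the carbon end, while O7 at the other end carries a formal negative charge and N2 a formal positive one. On the quinone ring the two reacting carbons stand side by side: C3 bears a hydrogen, C6 bears the group that varies, and each of the two is bonded to a ring carbonyl carbon. The reaction `FC(F)(F)[C:8]#[N+:2][O-:7].O=C1C=CC(=O)[CH:3]=[C:6]1F>>O=C1C=CC(=O)[C@@H:3]2[C:8](C(F)(F)F)=[N:2][O:7][C@:6]12F` is a cycloaddition across that ring double bond. C8-C3 and O7-C6 are the two bonds that form, C8-N2 drops from a triple to a double bond, and C3-C6 drops to a single bond. The reacting atoms C8, N2, O7, C6 and C3 form a ring of five atoms at the transition state. The product `O=C1C=CC(=O)[C@@:6]2(F)[O:7][N:2]=[C:8](C(F)(F)F)[C@@H:3]12` keeps this ring, fused to the quinone ring along C3-C6.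

Only the group on C6 differs, and it stands directly on a reacting atom. The quinones are `O=C1C=CC(=O)[C:6](F)=[CH:3]1` in the fluoro member, `O=C1C=CC(=O)[C:6](Cl)=[CH:3]1` in the chloro member, `COC(=O)[C:6]1=[CH:3]C(=O)C=CC1=O` in the methoxycarbonyl member and `O=C1C=CC(=O)[C:6](Br)=[CH:3]1` in the bromo member. As drawn, they fall into two groups. The fluoro, chloro and bromo members attach a halogen atom to C6, and the methoxycarbonyl member attaches the carbonyl carbon of an ester group.

The forecaster reasoned that the barrier would depend mainly on how strongly the group on C6 would lower the empty orbital of the quinone and how electrophilic it would leave C3. The ester group should draw density out of the C3-C6 double bond, and it should make C3 a better acceptor for C8. The forecaster expected that the methoxycarbonyl member would have the lowest barrier. The forecaster argued that in the halides lone-pair donation into the double bond would oppose inductive withdrawal. Fluorine would donate most and bromine least. The forecaster expected that the barriers of the halides would climb from the bromo member through the chloro member to the fluoro member, and that the fluoro member would stand highest of all four.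

Unless something else is named, an energy here is an electronic energy at ωB97M-V/def2-TZVP on geometries from B3LYP-D3(BJ)/def2-SVP in the gas phase, and a barrier is counted from the separated molecules. On the ranking of the barriers, the blind forecast that the barriers would rise in the order the methoxycarbonyl member, the bromo member, the chloro member and the fluoro member holds as far as the calculation tells them apart: in rising order of the barrier in electronic energy above the separated molecules at ωB97M-V/def2-TZVP//B3LYP-D3(BJ)/def2-SVP in the gas phase: the methoxycarbonyl member, 8.4 kcal/mol; the bromo member, 11.0 kcal/mol, and the chloro member, 11.1 kcal/mol, and the fluoro member, 11.3 kcal/mol, about the same. The calculation gives a range of 2.9 kcal/mol between the lowest and the highest value of the barrier in electronic energy above the separated molecules at ωB97M-V/def2-TZVP//B3LYP-D3(BJ)/def2-SVP in the gas phase in the series.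

Does the reaction energy go along with the barrier? In rising order of the reaction energy in electronic energy between the separate, relaxed molecules of the two sides at ωB97M-V/def2-TZVP//B3LYP-D3(BJ)/def2-SVP in the gas phase: the fluoro member, -51.1 kcal/mol; the methoxycarbonyl member, -47.4 kcal/mol; the chloro member, -45.8 kcal/mol, and the bromo member, -45.6 kcal/mol, about the same.

Now the saddle point itself. For its electronic description, by bond order is meant the Wiberg bond order in the IAO basis, by charge the IAO charge, at B3LYP-D3(BJ)/def2-SVP. The transition state is early in all four members. For the forming carbon-carbon bond, in rising order of the length of C8-C3 at the transition state: the methoxycarbonyl member, 2.10 Å, and the bromo member, 2.11 Å, and the chloro member, 2.11 Å, about the same; the fluoro member, 2.15 Å. For the forming carbon-oxygen bond, in rising order of the length of O7-C6 at the transition state: the fluoro member, 2.42 Å, and the methoxycarbonyl member, 2.42 Å, about the same; the bromo member, 2.48 Å, and the chloro member, 2.48 Å, about the same. Within a member the two bonds can also be set against each other: C8-C3 is further along than O7-C6 at the transition state of the chloro member, and at the transition state of the bromo member, O7-C6 is less advanced than C8-C3. Likewise, at the transition state of the methoxycarbonyl member, O7-C6 is less advanced than C8-C3.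

Next come the two ring carbons that receive the new bonds. On the carbon that bears the hydrogen, in rising order of the charge on C3 at the transition state: the fluoro member, -0.23 e; the chloro member, -0.19 e, and the bromo member, -0.18 e, about the same; the methoxycarbonyl member, -0.15 e. On the carbon that bears the varied group, in rising order of the charge on C6 at the transition state: the bromo member, -0.09 e, and the methoxycarbonyl member, -0.07 e, about the same; the chloro member, -0.03 e; the fluoro member, 0.29 e. The oxygen end of the dipole shows -0.27 e on O7 at the transition state of the fluoro member and -0.24 e on O7 at the transition state of the methoxycarbonyl member.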